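Drawn from left to right, `C[C@@:8]1(Cl)[CH:6]=[CH:7][C:5]1=O>>C/[C:8](Cl)=[CH:6]/[CH:7]=[C:5]=O` asks for one bond to break, C5-C8, and for no new bond between atoms that were apart. As drawn, from left to right, this step is an electrocyclic ring opening of a cyclobutenone to a vinylketene. The structure on the left is a four-membered ring. C5 carries the carbonyl oxygen, C8 carries the chlorine and the methyl group, and C6 and C7 are the two ring carbons joined by the double bond. In the drawing, C7-C6 drops to a single bond, C6-C8 rises to a double bond, and C5-C7 rises to a double bond. The chlorine and the methyl group therefore stand on one end of the breaking bond, and the carbonyl carbon forms the other end.

Several questions are open from the drawing alone. How far does C5-C8 stretch on the way to the transition state? How far have the neighbouring bonds moved by then? Does charge shift between the two ends of the breaking bond? How high is the climb, and where does the step end?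

Charges are IAO charges and bond orders are Wiberg bond orders in the IAO basis, at B3LYP-D3(BJ)/def2-SVP. The path runs in one stage. The optimised structures have C5-C8 at 1.58 Å at the reactant end of the path and C5-C8 at 2.14 Å at the transition state. The transition state has a bond order of 0.39 for C5-C8, and C5-C8 has made 60% of its change in bond order. The neighbouring bonds show a bond order of 1.33 for C5-C7, a bond order of 1.32 for C6-C8 and a bond order of 1.44 for C7-C6.

What happens to the charge at the two ends? The carbonyl end carries 0.37 e on C5 at the reactant end of the path and 0.40 e on C5 at the transition state. The other end carries 0.01 e on C8 at the reactant end of the path and -0.07 e on C8 at the transition state.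

Where on the path does the saddle point lie? This is a late transition state.

The remaining questions concern energy. Unless the sentence names something else, read every energy as electronic energy at ωB97M-V/def2-TZVP on geometries from B3LYP-D3(BJ)/def2-SVP in the gas phase and every barrier as measured from the reactant at its lowest located minimum. For this step the calculation finds a barrier that comes to 35.4 kcal/mol above the reactant at its lowest located minimum, in electronic energy at ωB97M-V/def2-TZVP//B3LYP-D3(BJ)/def2-SVP in the gas phase. What does a surrounding continuum do to the climb? The barrier, counted from the reactant at its lowest located minimum, rises by 1.9 kcal/mol on the way from the gas phase into the SMD (solvation model based on density) continuum model of acetonitrile, at B3LYP-D3(BJ)/def2-SVP, in electronic energy. The step closes with a -4.9 kcal/mol reaction energy between the reactant and the product, each at its lowest located minimum, in electronic energy at ωB97M-V/def2-TZVP//B3LYP-D3(BJ)/def2-SVP in the gas phase.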